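In `COC(=O)[C@@:2]12[C@H](c3ccsc3)C[C@@H:8]([CH:3]=[CH:7]1)[O:5][C:1]2=O>>COC(=O)[C:2]1=[CH:7][CH:3]=[CH:8]C[C@H]1c1ccsc1.O=[C:1]=[O:5]`, the bonds C2-C1 and C8-O5 have to break, and no new pair of atoms becomes bonded. Both bonds belong to the bridge that joins C2 to C8 through C1 and O5, so the bridge leaves whole. C1 already carries a carbonyl oxygen, and with O5 it departs as carbon dioxide, `O=[C:1]=[O:5]`. O5-C1 rises to a double bond in the departing fragment. Within the remaining ring, C7-C3 drops to a single bond, while C2-C7 and C3-C8 each rise to a double bond, which gives `COC(=O)C1=CC=CC[C@H]1c1ccsc1`. The six-membered carbon ring of the reactant survives, with the ester group and the thiophene ring on neighbouring carbons.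

As drawn, from left to right, this step is a retro-Diels-Alder loss of carbon dioxide from the bicyclic adduct of a 2-pyrone and an alkene.

How high does the saddle point between these two ends lie? And when its height is called the barrier, which kind of energy is meant, and how far does the number move from one kind to the next? Every barrier that follows belongs to one and the same saddle point. Unless something else is named, an energy here is an electronic energy at ωB97M-V/def2-TZVP on geometries from B3LYP-D3(BJ)/def2-SVP in the gas phase, and a barrier is counted from the reactant at its lowest located minimum. On that convention, the calculation gives a 37.4 kcal/mol barrier at ωB97M-V/def2-TZVP//B3LYP-D3(BJ)/def2-SVP in the gas phase, in electronic energy, above the reactant at its lowest located minimum.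

Zero-point energy is the vibrational energy that every molecule retains in its lowest vibrational state. With that term included, the step carries a 35.0 kcal/mol barrier at ωB97M-V/def2-TZVP//B3LYP-D3(BJ)/def2-SVP in the gas phase, in electronic energy with zero-point energy, above the reactant at its lowest located minimum. Expressed as a shift, going from electronic energy to electronic energy with zero-point energy at B3LYP-D3(BJ)/def2-SVP in the gas phase lowers the barrier, counted from the reactant at its lowest located minimum, by 2.4 kcal/mol. Enthalpy is the next kind of energy, and the step then carries a 35.3 kcal/mol barrier at ωB97M-V/def2-TZVP//B3LYP-D3(BJ)/def2-SVP in the gas phase, in enthalpy, above the reactant at its lowest located minimum. Taken as a shift, going from electronic energy to enthalpy at B3LYP-D3(BJ)/def2-SVP in the gas phase lowers the barrier, counted from the reactant at its lowest located minimum, by 2.1 kcal/mol. Free energy comes next: the harmonic treatment gives a 34.9 kcal/mol barrier at ωB97M-V/def2-TZVP//B3LYP-D3(BJ)/def2-SVP in the gas phase, in free energy (harmonic, 1 atm), above the reactant at its lowest located minimum. Treating the low modes after Grimme gives a 34.7 kcal/mol barrier at ωB97M-V/def2-TZVP//B3LYP-D3(BJ)/def2-SVP in the gas phase, in free energy (low modes after Grimme, 1 atm), above the reactant at its lowest located minimum. Counted as a shift, going from electronic energy to free energy (low modes after Grimme, 1 atm) at B3LYP-D3(BJ)/def2-SVP in the gas phase lowers the barrier, counted from the reactant at its lowest located minimum, by 2.7 kcal/mol. The standard state is the last item to vary. For the other standard state, the harmonic treatment gives a 34.9 kcal/mol barrier at ωB97M-V/def2-TZVP//B3LYP-D3(BJ)/def2-SVP in the gas phase, in free energy (harmonic, 1 M), above the reactant at its lowest located minimum and the treatment after Grimme gives a 34.7 kcal/mol barrier at ωB97M-V/def2-TZVP//B3LYP-D3(BJ)/def2-SVP in the gas phase, in free energy (low modes after Grimme, 1 M), above the reactant at its lowest located minimum.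

Where the step leads remains to be said. The step has a reaction energy of -14.6 kcal/mol at B3LYP-D3(BJ)/def2-SVP in the gas phase, in electronic energy, between the minima at the two ends of the path. The calculation finds a reaction energy of -10.0 kcal/mol at ωB97M-V/def2-TZVP//B3LYP-D3(BJ)/def2-SVP in the gas phase, in electronic energy, between the minima at the two ends of the path.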